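The question is how high the barrier of the step `CC(=O)[C:7]1=[CH:9][C@H:3](c2ccccc2)[S:8](=O)(=O)[CH2:2]1>>CC(=O)[C:7](/[CH:9]=[CH:3]/c1ccccc1)=[CH2:2].O=[S:8]=O` lies and what its transition state looks like. The forecaster could see the structures, the bonds that change, the level and the medium, and it could see no number of the calculation. What the structures offer is this. The reactant `CC(=O)[C:7]1=[CH:9][C@H:3](c2ccccc2)[S:8](=O)(=O)[CH2:2]1` has a five-membered ring made of S8, C2, C7, C9 and C3. S8 bears two oxygen atoms and is bonded to both C2 and C3. C7 and C9 share the ring double bond. C7 carries the acetyl group, C3 carries the phenyl ring, and C2 is a methylene carbon. C3-S8 and C2-S8 break, C3-C9 and C7-C2 each rise to a double bond, and C9-C7 drops to a single bond.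

As drawn, from left to right, this step is a cheletropic loss of sulfur dioxide from a 3-sulfolene to a diene.

The forecaster reasoned that the two bonds to sulfur are not equivalent. It expected partial radical or cationic character to develop at C3 as that bond lengthens, and it thought the phenyl ring would delocalize this character. C2 should have no such help. The forecaster concluded that C3-S8 would be stretched considerably more than C2-S8, with the C2 end lagging. The forecaster reasoned that the step would be endothermic in electronic energy, and that this should move the transition state some way toward the products. It judged that the breaking bonds and the new diene would both be caught midway, and it expected a central transition state. For the height of the barrier, the forecaster thought that the acetyl group and the phenyl ring would both conjugate with the new diene. It reasoned that the transition state would inherit part of that stabilization, and it concluded that the two groups should bring the barrier down somewhat.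

The answer begins with the geometry. The optimised ring has a C3-S8 distance of 1.89 Å at the reactant end of the path and a C2-S8 distance of 1.84 Å. The located saddle point has a single imaginary frequency of 184i cm-1. For the bond to the carbon bearing the phenyl ring, this structure shows a C3-S8 distance of 2.50 Å at the transition state. The forecast of 2.55 Å for C3-S8 was 0.05 Å too long, which counts as a hit. For the bond to the methylene carbon, the same structure shows a C2-S8 distance of 2.08 Å. The forecast of 2.30 Å for C2-S8 was 0.22 Å too long. Of the stretching of the two breaking bonds in the imaginary mode, C2-S8 makes up 59%.

The next matter is how far each bond has come. Bond orders are Wiberg bond orders in the IAO basis and charges are IAO charges, at B3LYP-D3(BJ)/def2-SVP. The two bonds to sulfur carry a C3-S8 bond order of 0.25 at the transition state and a C2-S8 bond order of 0.50. Along the carbon chain, the saddle point has a C3-C9 bond order of 1.35, a C7-C2 bond order of 1.23 and a C9-C7 bond order of 1.48. C3-S8 stands at 67% of its change in bond order, and C2-S8 stands at 33% of its change in bond order. At the transition state, C2-S8 is less advanced than C3-S8. The sulfur atom goes from 1.89 e on S8 at the reactant end of the path to 1.54 e on S8 at the transition state. The two breaking bonds have made 50% of their change in bond order on average, and the structure has a synchronicity of 0.66 at the transition state. As to where the saddle point stands on the path, the blind forecast that the transition state would be central holds: the transition state is central.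

The energy remains. What follows is electronic energy at PBE0-D3(BJ)/def2-TZVP on geometries from B3LYP-D3(BJ)/def2-SVP in the gas phase wherever nothing else is named, with each barrier counted from the reactant at its lowest located minimum. The drawn reaction comes with a 22.5 kcal/mol reaction energy in electronic energy between the separate, relaxed molecules of the two sides at PBE0-D3(BJ)/def2-TZVP//B3LYP-D3(BJ)/def2-SVP in the gas phase. For the saddle point itself, the calculation gives a barrier of 24.2 kcal/mol in electronic energy above the reactant at its lowest located minimum at PBE0-D3(BJ)/def2-TZVP//B3LYP-D3(BJ)/def2-SVP in the gas phase. The blind forecast of 28.0 kcal/mol for the barrier in electronic energy above the reactant at its lowest located minimum at PBE0-D3(BJ)/def2-TZVP//B3LYP-D3(BJ)/def2-SVP in the gas phase was 3.8 kcal/mol too high.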